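Take the two drawings and read off which groups sit on the reacting atoms. The methyl member runs `C[C:2]#[N+:6][CH2-:4].FC(F)[C:1]1=[CH:5]CCC1>>C[C:2]1=[N:6][CH2:4][C@H:5]2CCC[C@@:1]12C(F)F`, and the hydrogen member runs `[CH:2]#[N+:6][CH2-:4].FC(F)[C:1]1=[CH:5]CCC1>>FC(F)[C@:1]12CCC[C@H:5]1[CH2:4][N:6]=[CH:2]2`. What has been changed? One group, on C2: a methyl group in one member, a hydrogen in the other. C2 is itself a reacting atom, the carbon that gains a bond to C1. C1 carries the difluoromethyl group, and C5 beside it carries a hydrogen. C4, the methylene carbon on N6, gains a bond to C5.

What would you guess from these structures? One would expect two effects on the barrier. The forecaster reasoned that the methyl group would raise the occupied orbital of the dipole and should bring a small electronic gain. It argued that the same group would press against the difluoromethyl group and the ring methylene beside C1. The forecaster judged that this contact should outweigh the gain, so the hydrogen member should have the lower barrier. It also guessed the size of the gap between the two barriers.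

Here the level is ωB97M-V/def2-TZVP//B3LYP-D3(BJ)/def2-SVP in the gas phase, energies are told in electronic energy and a barrier is measured from the separated molecules, save where something else is named. The blind forecast that the hydrogen member would have the lower barrier does not hold: the barrier in electronic energy above the separated molecules at ωB97M-V/def2-TZVP//B3LYP-D3(BJ)/def2-SVP in the gas phase for the hydrogen member, 6.7 kcal/mol, is higher than that for the methyl member, 4.0 kcal/mol. As for the width of the gap, the blind forecast of 2.0 kcal/mol for the gap by which the hydrogen member would lie below the other, both barriers taken in electronic energy above the separated molecules at ωB97M-V/def2-TZVP//B3LYP-D3(BJ)/def2-SVP in the gas phase, came out 4.7 kcal/mol too large. What does the change on C2 do to the barrier, then? The barrier in electronic energy above the separated molecules at ωB97M-V/def2-TZVP//B3LYP-D3(BJ)/def2-SVP in the gas phase of the methyl member lies 2.7 kcal/mol below that of the hydrogen member.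

Now go to the transition states. The charges are IAO charges and the bond orders are of Wiberg's kind, in the IAO basis, at B3LYP-D3(BJ)/def2-SVP. The transition state is early in both members. You ask about C2-C1, the bond at the changed atom, and then about C4-C5. At the transition state of the methyl member, C4-C5 and C2-C1 are about equally far along, and at the transition state of the hydrogen member, C4-C5 and C2-C1 are about equally far along. The two members are about the same in the share of its change in bond order that C2-C1 has made, the share of its change in bond order that C4-C5 has made, the charge on C1 and the charge on C5, all at the transition state.

What about the charges? Start with the atom that carries the group: the charge on C2 at the transition state of the hydrogen member, -0.11 e, is more negative than that at the transition state of the methyl member, 0.06 e. Across the new ring, the charge on C4 at the transition state of the hydrogen member, -0.24 e, is more positive than that at the transition state of the methyl member, -0.27 e.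

Where does the step end? The methyl member arrives at `C[C:2]1=[N:6][CH2:4][C@H:5]2CCC[C@@:1]12C(F)F`, and the hydrogen member arrives at `FC(F)[C@@:1]12[CH:2]=[N:6][CH2:4][C@@H:5]1CCC2`. C1-C5 drops to a single bond and C2-N6 drops from a triple to a double bond in both drawings. The reaction energy in electronic energy between the separate, relaxed molecules of the two sides at ωB97M-V/def2-TZVP//B3LYP-D3(BJ)/def2-SVP in the gas phase for the methyl member, -79.6 kcal/mol, is lower than that for the hydrogen member, -77.8 kcal/mol.

And what do you get at the level used for the geometries? The barrier in electronic energy above the separated molecules at B3LYP-D3(BJ)/def2-SVP in the gas phase for the hydrogen member, 3.4 kcal/mol, is higher than that for the methyl member, 0.1 kcal/mol.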